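The forecaster pictured a ring of six reacting atoms as soon as it saw the two reactants side by side.

What do the drawn structures say? The reactants are the imine `[NH:9]=[CH2:4]` and the alcohol `C=C(C)[CH:7]([OH:2])[C:3](=C)C`. The products are the aldehyde `C=C(C)[CH:7]=[O:2]` and the amine `C=[C:3](C)[CH2:4][NH2:9]`. Between these pictures C4-C3 forms and N9-H2 forms. C3-C7 breaks and H2-O2 breaks. The carbon-oxygen bond, drawn single in the alcohol, is drawn double in the aldehyde. The carbon-nitrogen bond, drawn double in the imine, is drawn single in the amine.

What did the forecaster make of the carbon that changes hands? The forecaster reasoned that C3 is a vinylic carbon handed from one carbon to another. It reasoned that such an atom would sit between C7 and C4 with weak overlap to each. The forecaster concluded that this transfer should cost more than a hydrogen shift in a ring of the same kind. It expected the cost to stay below that of simply tearing the carbon-carbon bond apart.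

What would ease the release? The forecaster thought that the second isopropenyl group on C7 would conjugate with the new carbonyl group. It reasoned that this should help C7 let go of C3.

How did it weigh the two sides? The forecaster judged that the bonds given up and the bonds won would roughly balance. With such a balance it expected a central transition state. It guessed that the two carbon distances would be alike, and that the breaking one would be the shorter of the two.

The energies are electronic energies at B3LYP-D3/TZVP in the gas phase, each side as the set optimised it, each molecule on its own: the energies and the saddle point come from the RGD1 data set, which assigned the saddle point to this reaction with a trained classifier and reports no path followed from it at a DFT level. Ours are the bond orders (Wiberg, IAO basis) and the IAO charges, at B3LYP-D3(BJ)/def2-SVP on the set's geometries.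

Where does C3 sit at the saddle point? On the side of the imine carbon the optimised structure has C4-C3 measuring 2.07 Å at the transition state. The forecast of 2.20 Å for C4-C3 was 0.13 Å too long, which counts as a hit.

And on the side of the carbinol carbon? There the same structure has C3-C7 measuring 1.84 Å. As for this distance, the forecast of 2.05 Å for C3-C7 was 0.21 Å too long.

Where is the hydrogen? The saddle point shows N9-H2 measuring 1.08 Å and H2-O2 measuring 1.48 Å.

What do the bond orders say of the two carbon-carbon contacts? They come out as a C4-C3 bond order of 0.42 and a C3-C7 bond order of 0.62. For the two bonds that keep their atoms joined, the analysis yields a C7-O2 bond order of 1.32 and a C4-N9 bond order of 1.43.

How far has each bond come? For the carbon transfer, C4-C3 has made 43% of its change in bond order, and C3-C7 has made 36% of its change in bond order. For the hydrogen transfer, N9-H2 has made 74% of its change in bond order, and H2-O2 has made 76% of its change in bond order. At the transition state, C4-C3 is less advanced than N9-H2. At the transition state, H2-O2 is further along than C3-C7.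

What does that give for the four bonds as a group? The four forming and breaking bonds have made 57% of their change in bond order on average at the transition state. On the look of the saddle point, the blind forecast that the transition state would be central holds: this is a central transition state.

How do the two sides compare in energy? The calculation finds a reaction energy of -14.4 kcal/mol. At this level, the reaction runs further downhill than the rough balance that the forecaster expected. The way back has a reverse barrier above the separate products that comes to 54.8 kcal/mol.

How high is the climb in the forward direction? It comes out as a 40.4 kcal/mol barrier above the separate reactants. The blind forecast of 35.0 kcal/mol for the barrier was 5.4 kcal/mol too low. A second calculation, at the more reliable ωB97M-V/def2-TZVP//B3LYP-D3(BJ)/def2-SVP and with each molecule at its lowest located minimum, gives this step a forward barrier of 48.5 kcal/mol.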